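As drawn, `[CH2:2]=[N+:4]=[N-:9].C/[CH:7]=[N:3]/c1ccc(Cl)cc1>>C[C@H:7]1[CH2:2][N:4]=[N:9][N:3]1c1ccc(Cl)cc1` has two hydrogens on C2, the carbon end of the diazo compound, and a methyl group and one hydrogen on C7, the carbon of the imine, while N3 carries a benzene ring with a chlorine atom at the position opposite that nitrogen. The step drawn here, read from left to right, is a 1,3-dipolar cycloaddition of a diazo compound to an imine.

What does the diazo compound bring? Its chain runs from C2 through N4 to N9. C2 is joined to N4 by a double bond, and N4 is joined to N9 by another. N4 carries a formal positive charge and N9 a formal negative charge. N9 is the end of the chain and bears no further group.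

What does the imine bring? C7 and N3 are joined by a double bond. The methyl group and the benzene ring are drawn on opposite sides of it.

Which bonds are new? Two bonds form. C2-C7 forms between the two carbon atoms. N9-N3 forms between the end of the nitrogen chain and the imine nitrogen.

Which bonds stay and change their drawn order? C2-N4 drops to a single bond. C7-N3 drops to a single bond. N4-N9 is drawn as a double bond on both sides of the arrow.

What stands on the right? The product holds a five-membered ring of two carbon atoms and three nitrogen atoms in a row, with formal charges on none of them. C2 is now a methylene group in that ring, C7 keeps its methyl group as a stereocentre drawn in one configuration, and N3 keeps its benzene ring.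

Barriers from the separated molecules, in electronic energy, in the gas phase, on geometries optimised at B3LYP-D3(BJ)/def2-SVP. Between M06-2X/def2-TZVP and ωB97M-V/def2-TZVP this step's barrier moves by -0.9 kcal/mol: from 17.7 kcal/mol to 16.8 kcal/mol. Among the 46 steps of its class computed alike the median move is -1.7 kcal/mol; between -2.4 kcal/mol and -0.9 kcal/mol lie eight of ten: this step lies at the upper edge of that span. What to allow for on a next step of this class computed alike: 0.8 kcal/mol around the barrier at M06-2X/def2-TZVP with the class's median added, as in eight of ten or more of these steps. This step's own sum, 16.0 kcal/mol, misses its barrier at ωB97M-V/def2-TZVP by 0.8 kcal/mol: within the allowance; without the median added the miss is 0.9 kcal/mol; this step is one of the 46 steps counted.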